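On seeing `CCC[NH:4][CH:3]=O` beside `CCC[N:4]=[C:3]=O` and `[H][H]`, the forecaster thought of an elimination that nothing helps. The forecaster reasoned that no acid, base or metal would hand the hydrogens on. It reasoned that both hydrogens would therefore have to meet inside a tight four-membered arrangement. The forecaster argued that two sigma bonds would be given up there for a single new one. It thought that the two hydrogens would approach each other along directions poorly suited to bonding. From this the forecaster expected a barrier well above that of ordinary rearrangements.

What of the rest of the molecule? The forecaster judged that the propyl group would stay a bystander. It thought that the oxygen would help and hurt in about equal measure.

Where would the saddle point lie? The forecaster assumed that strong bonds would be traded for weaker returns. It concluded that the transition state should look like the products, and that the new bond between the hydrogens should be well made there. The forecaster pictured the bond from nitrogen to hydrogen as considerably stretched.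

Before any of this is weighed, what do the drawn structures alone say? In the reactant H4 sits on N4 and H3 on C3, and N4 and C3 are bonded to each other. Between reactant and products N4-H4 breaks, C3-H3 breaks and H4-H3 forms. The four atoms N4, C3, H3 and H4 make up the ring of the transition state. What has to be known next is whose numbers these are and of what kind.

The energies at B97-D3/def2-mSVP are electronic energies in the gas phase, each side as the set optimised it, the molecules of a side together as one complex: the energies and the saddle point come from the data set of Grambow, Pattanaik and Green, which checked that the motion of the imaginary mode fits the bonds that change and reports no path followed down from the saddle point. Ours, at B3LYP-D3(BJ)/def2-SVP on the set's geometries, are the bond orders (Wiberg, IAO basis), the IAO charges and any energy named at that level.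

How long are the two bonds to hydrogen in the reactant? The calculation gives N4-H4 measuring 1.01 Å in the reactant and C3-H3 measuring 1.11 Å. And what does the four-membered ring look like at the saddle point? There the calculation gives H4-H3 at 1.00 Å and C3-H3 at 1.53 Å and N4-H4 at 1.39 Å at the transition state. For scale, the product side has H4-H3 measuring 0.75 Å in the products' complex.

Lengths alone do not say how much bonding is left, and the bond orders speak to that question. On the two breaking bonds: the bond order of C3-H3 at the transition state, 0.36, and that of N4-H4, 0.35, are about the same. The new bond shows an H4-H3 bond order of 0.36 at the transition state, and the bond across the ring shows an N4-C3 bond order of 1.55. How far has each bond come, taken as a share of its own change? On the breaking bonds: N4-H4 has made 62% of its change in bond order, and C3-H3 has made 60% of its change in bond order. On the same two: at the transition state, N4-H4 and C3-H3 are about equally far along. On the forming bond: H4-H3 has made 37% of its change in bond order at the transition state. On the average: the three forming and breaking bonds have made 53% of their change in bond order on average.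

Do the two hydrogens carry the same charge? In the reactant the calculation finds H4 with a charge of 0.26 e in the reactant and H3 with a charge of 0.09 e. At the saddle point it finds H4 with a charge of 0.24 e at the transition state and H3 with a charge of -0.11 e. The two heavy atoms of the ring show C3 with a charge of 0.45 e and N4 with a charge of -0.40 e.

Only now the question of height. The calculation gives a 77.4 kcal/mol barrier above the reactant. For the balance between the two sides it gives a reaction energy that comes to 17.0 kcal/mol. For the way back it gives a reverse barrier above the products' complex that comes to 60.4 kcal/mol.

That leaves the verdicts, item by item. On the height: the blind forecast of 76.0 kcal/mol for the barrier was 1.4 kcal/mol too low, which counts as a hit. On the new bond: the blind forecast of 0.95 Å for H4-H3 at the transition state was 0.05 Å too short, which counts as a hit. On the bond from nitrogen: the forecast of 1.38 Å for N4-H4 was 0.01 Å too short, which counts as a hit. On the position of the saddle point: the blind forecast that the transition state would be late does not hold: the saddle point is central.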